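We start at the board with the bonds, and here is the step with its atoms labelled: `C[C-:9]([CH:6]=[CH2:2])[N+:8](c1cccnc1)=[CH2:3]>>C[C:9]1=[CH:6][CH2:2][CH2:3][N:8]1c1cccnc1`. One new bond has to be made, C3-C2, joining the methylene end on nitrogen to the vinyl terminus. N8-C3 drops to a single bond, C6-C2 drops to a single bond, and C9-C6 rises to a double bond. The negative formal charge on C9 and the positive one on N8 are gone in the product. The product holds a new five-membered ring. The step drawn here, read from left to right, is a 1,5-electrocyclisation of a C-vinyl azomethine ylide.

How high is the climb to the saddle point of this closure? And when we quote that one saddle point, how many correct numbers stand behind the words "the barrier"?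

We fix our convention: unless something else is named, barriers are counted from the reactant at its lowest located minimum and given in electronic energy, in the gas phase, at ωB97M-V/def2-TZVP//B3LYP-D3(BJ)/def2-SVP. On that convention the closure has a barrier of 9.8 kcal/mol at ωB97M-V/def2-TZVP//B3LYP-D3(BJ)/def2-SVP in the gas phase, in electronic energy, above the reactant at its lowest located minimum.

Let us walk through the kinds of energy, keeping the same structures on the board. Zero-point energy is the vibrational energy that a molecule retains in its lowest vibrational state. With that term included, the closure has a barrier of 9.8 kcal/mol at ωB97M-V/def2-TZVP//B3LYP-D3(BJ)/def2-SVP in the gas phase, in electronic energy with zero-point energy, above the reactant at its lowest located minimum. Enthalpy gives a barrier of 9.2 kcal/mol at ωB97M-V/def2-TZVP//B3LYP-D3(BJ)/def2-SVP in the gas phase, in enthalpy, above the reactant at its lowest located minimum. Moving on to free energy, we write a barrier of 11.1 kcal/mol at ωB97M-V/def2-TZVP//B3LYP-D3(BJ)/def2-SVP in the gas phase, in free energy (harmonic, 1 atm), above the reactant at its lowest located minimum. Handling the low modes differently, we write a barrier of 10.6 kcal/mol at ωB97M-V/def2-TZVP//B3LYP-D3(BJ)/def2-SVP in the gas phase, in free energy (low modes after Grimme, 1 atm), above the reactant at its lowest located minimum. The standard state is the next thing we change. For the harmonic treatment we now have a barrier of 11.1 kcal/mol at ωB97M-V/def2-TZVP//B3LYP-D3(BJ)/def2-SVP in the gas phase, in free energy (harmonic, 1 M), above the reactant at its lowest located minimum. With the low modes handled as before, we have a barrier of 10.6 kcal/mol at ωB97M-V/def2-TZVP//B3LYP-D3(BJ)/def2-SVP in the gas phase, in free energy (low modes after Grimme, 1 M), above the reactant at its lowest located minimum. What does the method that made the geometries say about the same change of kind? At B3LYP-D3(BJ)/def2-SVP in the gas phase, free energy (harmonic, 1 atm) in place of electronic energy raises the barrier, counted from the reactant at its lowest located minimum, by 1.3 kcal/mol.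

Now we hold the structures still and change only the method applied to them. One set of structures, the saddle point and the minima on both sides as optimised at B3LYP-D3(BJ)/def2-SVP, gives a barrier in electronic energy above the reactant at its lowest located minimum in the gas phase of 11.1 kcal/mol at B3LYP-D3(BJ)/def2-SVP, 9.5 kcal/mol at M06-2X/6-31G(d), 11.7 kcal/mol at M06-2X/def2-TZVP and 9.8 kcal/mol at ωB97M-V/def2-TZVP. How does each of the others stand against the method behind the geometries? With B3LYP-D3(BJ)/def2-SVP as the reference, M06-2X/6-31G(d)//B3LYP-D3(BJ)/def2-SVP gives a barrier, counted from the reactant at its lowest located minimum, that is 1.6 kcal/mol lower, in electronic energy in the gas phase. Next, with B3LYP-D3(BJ)/def2-SVP as the reference, M06-2X/def2-TZVP//B3LYP-D3(BJ)/def2-SVP moves the barrier, counted from the reactant at its lowest located minimum, by no more than 0.6 kcal/mol, in electronic energy in the gas phase: the two values count as about the same.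

Where does the step lead? The closure has a -47.4 kcal/mol reaction energy at B3LYP-D3(BJ)/def2-SVP in the gas phase, in electronic energy, between the minima at the two ends of the path. It also has a -52.7 kcal/mol reaction energy at ωB97M-V/def2-TZVP//B3LYP-D3(BJ)/def2-SVP in the gas phase, in electronic energy, between the minima at the two ends of the path.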